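How does the ring in `CCC[C@H:3]1[CH2:1][O:8][C:4]1=O>>CCC[CH:3]=[CH2:1].O=[C:4]=[O:8]` come apart, and how high is the barrier for it?

Two bonds have to break, C3-C4 and C1-O8, and nothing new has to be joined between atoms that were apart. The other two ring bonds stay and change in kind: C3-C1 rises to a double bond, and O8-C4 rises to a double bond.

Let us walk round the ring as drawn. The reactant is a lactone whose ring has four members. Start at C3: it carries the propyl chain and one hydrogen, and it is the one stereocentre of the molecule. Its ring neighbours are C1 and C4. C1 is a methylene carbon, bonded to C3 and O8. O8 is the ring oxygen, and it links C1 to C4. C4 is the carbonyl carbon, bonded to O8 and to C3, with its second oxygen drawn double on it.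

Now take each break by itself. C3-C4 parts the carbonyl carbon from the carbon with the chain. C1-O8 parts the methylene carbon from the ring oxygen. The atoms then fall into two pairs: C3 with C1, and C4 with O8. The first pair is the double bond of the alkene, with the propyl chain on C3 and C1 as the methylene end. The second pair, with the carbonyl oxygen, is carbon dioxide, in which C4 has a double bond to each oxygen. The stereocentre at C3 is gone in the alkene. No hydrogen changes place, and the propyl chain stays as drawn. One molecule has become two.

The drawn structures name the bonds; the height of the barrier has to come from the calculation.

Energies are electronic, at B3LYP-D3(BJ)/def2-SVP; the barrier is counted from the minimum at the reactant end of the path; each number in a solvent rests on single points at the gas-phase geometries and is set against the gas phase; 0.5 kcal/mol or less counts as about the same.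

For this step the calculation gives a barrier of 40.2 kcal/mol in the gas phase.

The conductor-like model lowers the barrier by 1.6 kcal/mol in acetonitrile and lowers it by 0.8 kcal/mol in toluene.

SMD lowers the barrier by 1.4 kcal/mol in acetonitrile and lowers it by 0.5 kcal/mol in toluene: the second counts as about the same as in the gas phase.

The conductor-like model and SMD lie within 0.5 kcal/mol of each other in the barrier, for each solvent.

By charge is meant the IAO charge.

The labelled atoms as drawn are the ring atoms C1, C3, C4 and O8, and at them C3-C4 and C1-O8 break and C3-C1 and O8-C4 rise to double bonds.

The labelled atoms bear 0.25 e more charge, whatever its sign, at the transition state than at the reactant end of the path.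

Take 100 steps computed alike whose labelled atoms bear over 0.10 e more charge, signs aside, at the transition state: acetonitrile in the conductor-like model lowers the barrier in 71 of them, leaves it about the same in 20 and raises it in 9; this step is among the 71 with the lower barrier; in SMD acetonitrile lowers this step's barrier.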